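`C[CH:8]=[CH2:4].N[NH:3][NH2:6]`

Six atoms make up the ring in which the bonds change at the saddle point: C8, C4, H6, N6, N3 and H3. The alkene `C[CH:8]=[CH2:4]` brings the two carbon atoms. The chain of three nitrogen atoms, `N[NH:3][NH2:6]`, brings two neighbouring nitrogen atoms and one hydrogen on each of them. Read from the drawn structures, the step hands both hydrogen atoms across. C8-H3 forms and C4-H6 forms, while N3-H3 breaks and N6-H6 breaks. Within the carbon partner, C8-C4 drops to a single bond; within the nitrogen partner, N3-N6 rises to a double bond. What leaves the ring is `CCC` and `[H]/N=N/N`. The whole change is `C[CH:8]=[CH2:4].N[NH:3][NH2:6]>>C[CH2:8][CH3:4].[H]/[N:6]=[N:3]/N`.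

The saddle point and the minima on both sides of it were optimised at B3LYP-D3(BJ)/def2-SVP in the gas phase. Every other level treated below is a single point on those geometries. Two questions are then open for this case. By how much does the barrier move when the level is changed while the geometries are kept? And how high does the barrier stand at each of the levels?

A convention is needed before any energy can be quoted: energies are given in electronic energy at B3LYP-D3(BJ)/def2-SVP in the gas phase, unless something else is named, and a barrier is counted from the separated molecules.

The shifts come before the barriers, and the levels are taken one after another, beginning with the level that shares its basis set with the optimisation. According to the calculation, set against B3LYP-D3(BJ)/def2-SVP, B3LYP/def2-SVP//B3LYP-D3(BJ)/def2-SVP raises the barrier, counted from the separated molecules, by 5.1 kcal/mol, both in electronic energy in the gas phase. For the remaining level the calculation finds that, set against B3LYP-D3(BJ)/def2-SVP, M06-2X/def2-TZVP//B3LYP-D3(BJ)/def2-SVP raises the barrier, counted from the separated molecules, by 11.5 kcal/mol, both in electronic energy in the gas phase. These two shifts refer to this one saddle point, and nothing is claimed here beyond it.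

The barriers themselves can now be placed side by side, in the same order of levels. The calculation gives that the barrier in electronic energy above the separated molecules in the gas phase, always with the saddle point and the minima on both sides as optimised at B3LYP-D3(BJ)/def2-SVP, comes to 21.5 kcal/mol at B3LYP-D3(BJ)/def2-SVP, 26.6 kcal/mol at B3LYP/def2-SVP and 33.0 kcal/mol at M06-2X/def2-TZVP.

The reaction energy is a separate matter, counted between the two sides of the step. At the level of the geometries the calculation yields a -26.7 kcal/mol reaction energy in electronic energy between the separate, relaxed molecules of the two sides at B3LYP-D3(BJ)/def2-SVP in the gas phase. The next level in the order gives a -26.6 kcal/mol reaction energy in electronic energy between the separate, relaxed molecules of the two sides at B3LYP/def2-SVP//B3LYP-D3(BJ)/def2-SVP in the gas phase. The remaining level gives a -22.0 kcal/mol reaction energy in electronic energy between the separate, relaxed molecules of the two sides at M06-2X/def2-TZVP//B3LYP-D3(BJ)/def2-SVP in the gas phase.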